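Notes to self on the pyridyl azide closure. The forecaster saw the structures, the bonds that change, the level and the medium. It saw no number from the calculation, so it had no energy, no distance at the transition state and no bond order to work from.

The step on the page: `COc1cccc(-c2cc(C)[c:1]([N:5]=[N+:4]=[N-:3])[n:6]c2)c1>>COc1cccc(-c2cc(C)[c:1]3[n:6](c2)[n:3][n:4][n:5]3)c1`.

The step drawn here, read from left to right, is an azide-tetrazole ring closure.

Reading the drawing: on the left, C1 of the pyridine ring carries an open azide chain running through N5 and N4 to the terminal N3, and the ring nitrogen N6 is bonded directly to C1. On the right, N3 is bonded to N6. N6-N3 is the one bond drawn as forming. The product has a five-membered ring fused onto the six-membered pyridine ring. A methyl group stands on the ring carbon next to C1, and a methoxy-bearing aryl group stands elsewhere on the ring.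

The forecaster pictured a cyclic shift of electrons along N3, N4, N5, C1 and N6, with no intermediate. It reasoned that the azide would have to bend and that the lone pair on N6 would have to develop into a new bond. The forecaster expected those two demands to fix the height of the barrier, and it put a figure on that height. The forecaster expected N6-N3 at the transition state to be short of a van der Waals contact and yet clearly longer than the final single bond. The azide should already be noticeably bent at that point. The forecaster concluded that this geometry would put the transition state between reactant and product with no strong bias, and that it would be central.

Now the energies. What follows is free energy (harmonic, 1 atm) at ωB97M-V/def2-TZVP on geometries from B3LYP-D3(BJ)/def2-SVP in the gas phase, with each barrier counted from the reactant at its lowest located minimum, wherever nothing else is named. For the climb to the saddle point, the calculation gives a 19.8 kcal/mol barrier at ωB97M-V/def2-TZVP//B3LYP-D3(BJ)/def2-SVP in the gas phase, in free energy (harmonic, 1 atm), above the reactant at its lowest located minimum. The blind forecast of 23.0 kcal/mol for the barrier in free energy (harmonic, 1 atm) above the reactant at its lowest located minimum at ωB97M-V/def2-TZVP//B3LYP-D3(BJ)/def2-SVP in the gas phase turned out 3.2 kcal/mol too high. The path has a single stage. Closing the ring comes with a -3.9 kcal/mol reaction energy at ωB97M-V/def2-TZVP//B3LYP-D3(BJ)/def2-SVP in the gas phase, in free energy (harmonic, 1 atm), between the reactant and the product, each at its lowest located minimum.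

On to the geometry of the new bond. The optimised saddle point has N6-N3 at 2.00 Å at the transition state. The forecast of 2.00 Å for N6-N3 turned out exactly right, which counts as a hit. The path ends with N6-N3 at 1.35 Å at the product end of the path.

Next, the electrons at the saddle point. The bond orders are of Wiberg's kind, in the IAO basis and the charges are IAO charges, at B3LYP-D3(BJ)/def2-SVP. The ring nitrogen shows -0.31 e on N6 at the reactant end of the path set against -0.18 e on N6 at the transition state. The azide terminus shows -0.14 e on N3 at the reactant end of the path set against -0.07 e on N3 at the transition state. The saddle point itself carries a bond order of 0.44 for N6-N3, along with a bond order of 1.17 for C1-N5 and a bond order of 2.10 for N4-N3. N6-N3 has covered 36% of the way to its product bond order.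

The remaining question is where the saddle point stands along the path. The blind forecast that the transition state would be central does not hold: this is an early transition state.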